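`C[C:6]1([CH3:4])C/[C:2]1=[C:5](\O)[NH2:9]`

Six atoms make up the ring in which the bonds change at the saddle point: N9, H9, C4, C6, C2 and C5. The reactant `C[C:6]1([CH3:4])C/[C:2]1=[C:5](\O)[NH2:9]` holds a three-membered carbon ring. One ring carbon, C6, carries two methyl groups, and C4 is the carbon of one of them. The neighbouring ring carbon, C2, is joined by a double bond to C5 outside the ring, and C5 bears a hydroxyl group and the amino nitrogen N9, to which H9 is attached.

Written out, the step is `C[C:6]1([CH3:4])C/[C:2]1=[C:5](\O)[NH2:9]>>[H]/[N:9]=[C:5](\O)[C:2]1=[C:6](C)C1.[CH4:4]`. The hydrogen H9 passes from nitrogen to the methyl carbon: N9-H9 breaks and C4-H9 forms. In the same step C6-C4 breaks. The methyl group leaves with H9 as methane, `C`. Around the rest of the ring the double bonds move along by one place. C5-N9 rises to a double bond, C5-C2 drops to a single bond, and C6-C2 rises to a double bond, now inside the small ring of `[H]/N=C(\O)C1=C(C)C1`.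

The saddle point and the minima on both sides of it were optimised at B3LYP-D3(BJ)/def2-SVP; the other two levels enter as single points on those structures. How high is the barrier of this step, and by how much does the number differ between these levels? The convention comes first: barriers are counted from the minimum at the reactant end of the path; unless something else is named they are given in electronic energy, in the gas phase, at B3LYP-D3(BJ)/def2-SVP.

The shifts are taken in turn. For the first of the other levels, set against B3LYP-D3(BJ)/def2-SVP, M06-2X/def2-TZVP//B3LYP-D3(BJ)/def2-SVP raises the barrier, counted from the minimum at the reactant end of the path, by 6.5 kcal/mol, both in electronic energy in the gas phase. For the second, set against B3LYP-D3(BJ)/def2-SVP, ωB97M-V/def2-TZVP//B3LYP-D3(BJ)/def2-SVP raises the barrier, counted from the minimum at the reactant end of the path, by 6.9 kcal/mol, both in electronic energy in the gas phase.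

The barriers themselves stand in the same order of levels: on the geometries optimised at B3LYP-D3(BJ)/def2-SVP, the saddle point's and those of the minima on both sides, the barrier in electronic energy above the minimum at the reactant end of the path in the gas phase comes to 75.1 kcal/mol at B3LYP-D3(BJ)/def2-SVP, 81.6 kcal/mol at M06-2X/def2-TZVP and 82.0 kcal/mol at ωB97M-V/def2-TZVP.

What remains is the energy between the two ends of the path. The geometry's own level yields a reaction energy in electronic energy between the minima at the two ends of the path at B3LYP-D3(BJ)/def2-SVP in the gas phase that comes to 21.7 kcal/mol. The first single-point treatment has a reaction energy in electronic energy between the minima at the two ends of the path at M06-2X/def2-TZVP//B3LYP-D3(BJ)/def2-SVP in the gas phase that comes to 23.7 kcal/mol. The second treatment returns a reaction energy in electronic energy between the minima at the two ends of the path at ωB97M-V/def2-TZVP//B3LYP-D3(BJ)/def2-SVP in the gas phase that comes to 23.4 kcal/mol.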